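Two bonds have to break in `C[C:3]1=[C:6](c2ccc(F)cc2)[N:4](C)[C:5](=[O:1])[C:2]1=O>>C[C:3](/[C:6](c1ccc(F)cc1)=[N:4]/C)=[C:2]=O.[C-:5]#[O+:1]`: N4-C5 and C5-C2. No bond between separate atoms is drawn as forming. On the left we have a ring of five atoms, C2, C3, C6, N4 and C5, with a methyl group on C3, a fluorophenyl ring on C6 and a methyl group on N4. C2 and C5 each carry a carbonyl oxygen, and the oxygen on C5 is O1. Cut both bonds at C5 and that carbon leaves the ring with O1 as carbon monoxide. What stays behind is an open chain, and we have to redraw its bonds. N4-C6 rises to a double bond. C3-C6 drops to a single bond. C2-C3 rises to a double bond. In the departing carbon monoxide, C5-O1 rises to a triple bond. As drawn, from left to right, this step is a loss of carbon monoxide from a pyrrole-2,3-dione to an imidoylketene.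

We locate the saddle point and the minima on both sides at B3LYP-D3(BJ)/def2-SVP, and that is the level of the geometries. Two further levels are single points on those structures: ωB97X-D/6-311+G(d,p) and ωB97X-D/def2-TZVP. How high is this saddle point above the ring? What does each further level do to that barrier? And what energy separates the two sides of the step at each level? Barriers are counted from the reactant at its lowest located minimum; unless something else is named they are given in electronic energy, in the gas phase, at B3LYP-D3(BJ)/def2-SVP.

We take the shifts before the barriers, one basis set after the other. Beginning with the first of the two, set against B3LYP-D3(BJ)/def2-SVP, ωB97X-D/6-311+G(d,p)//B3LYP-D3(BJ)/def2-SVP moves the barrier, counted from the reactant at its lowest located minimum, by 0.8 kcal/mol, which counts as about the same, both in electronic energy in the gas phase. Now the second: set against B3LYP-D3(BJ)/def2-SVP, ωB97X-D/def2-TZVP//B3LYP-D3(BJ)/def2-SVP moves the barrier, counted from the reactant at its lowest located minimum, by 0.7 kcal/mol, which counts as about the same, both in electronic energy in the gas phase. With both shifts on the board, we turn to the height of the saddle point itself. In the calculation, keeping the structures of the saddle point and of the minima on both sides as B3LYP-D3(BJ)/def2-SVP gave them, the barrier in electronic energy above the reactant at its lowest located minimum in the gas phase is 50.6 kcal/mol at B3LYP-D3(BJ)/def2-SVP, 51.4 kcal/mol at ωB97X-D/6-311+G(d,p) and 51.3 kcal/mol at ωB97X-D/def2-TZVP.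

Now the other end of the step, with the open chain and carbon monoxide as separate molecules. For the ring going to these two products, the calculation finds a reaction energy in electronic energy between the separate, relaxed molecules of the two sides at B3LYP-D3(BJ)/def2-SVP in the gas phase that comes to 42.9 kcal/mol. Next on the board stands a reaction energy in electronic energy between the separate, relaxed molecules of the two sides at ωB97X-D/6-311+G(d,p)//B3LYP-D3(BJ)/def2-SVP in the gas phase that comes to 37.0 kcal/mol. Then comes a reaction energy in electronic energy between the separate, relaxed molecules of the two sides at ωB97X-D/def2-TZVP//B3LYP-D3(BJ)/def2-SVP in the gas phase that comes to 36.1 kcal/mol.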